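`[CH2:4]=[N+:8]=[N-:2].O=[N+]([O-])/[CH:5]=[CH:3]/C1CC1`

You have two bonds to form, C4-C5 and N2-C3, and C4-N8 and C5-C3 each drop to a single bond, as you can read from the labels: `[CH2:4]=[N+:8]=[N-:2].O=[N+]([O-])/[CH:5]=[CH:3]/C1CC1>>O=[N+]([O-])[C@H:5]1[CH2:4][N:8]=[N:2][C@@H:3]1C1CC1`.

As drawn, from left to right, this step is a 1,3-dipolar cycloaddition of a diazo compound to an alkene.

What do you have on the left? One molecule is diazomethane, a chain of three atoms, C4, N8 and N2, joined by two double bonds as drawn, with a formal plus charge on N8 and a formal minus charge on N2. C4 is the methylene end of that chain and N2 its terminal nitrogen. The other molecule is a nitroalkene, and C5 and C3 are the two carbons of its double bond, drawn trans. Which groups sit on those two carbons? C5 carries the nitro group and C3 carries a cyclopropyl group. And on the right? You find one molecule, built around a five-membered ring of C5, C4, N8, N2 and C3. Where does each end of the chain attach? C4, the methylene end, is bonded to C5, the carbon with the nitro group, and N2, the terminal nitrogen, is bonded to C3, the carbon with the cyclopropyl group. The formal charges on N8 and N2 are gone from the product as drawn, and C5 and C3 are both drawn there as stereocentres.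

Everything here is at B3LYP-D3(BJ)/def2-SVP in the gas phase, the geometries and harmonic frequencies too; the two reaction energies told here are taken between the separate, relaxed molecules of the two sides, as the product side's energy less the reactant side's; the class is one in which two molecules become one. This step's reaction energy: -31.2 kcal/mol in electronic energy, -25.7 kcal/mol with zero-point energy; the correction is +5.5 kcal/mol. Every vibration keeps some energy even at absolute zero, its zero-point energy; two molecules end as one, so free motion has turned into further vibrations, and the product side holds more zero-point energy. Over 22,029 computed steps of every class in which two molecules become one (up to 28 non-hydrogen atoms), the median of the corrections is +4.5 kcal/mol and four in five fall between +3.4 kcal/mol and +5.6 kcal/mol; for a similar step of a class not counted here: add 4.5 kcal/mol to its electronic reaction energy; margin 1.1 kcal/mol. That count is mostly of cycloadditions, though, and a whole class of any kind can lie outside its margin. +4.9 kcal/mol is the median correction of 719 counted steps of this one class; four in five of them lie from +4.1 kcal/mol to +5.6 kcal/mol; the step told here stands inside that range. For a further step of the class: add 4.9 kcal/mol to its electronic reaction energy to obtain the one with zero-point energy; margin 0.8 kcal/mol, as far as that range reaches from the median; it is the correction's spread that the margin measures: how accurate the reaction energy is at this level is another matter. Here the rule by the count of molecules yields -26.7 kcal/mol and the calculation -25.7 kcal/mol: a gap of 1.0 kcal/mol, inside that rule's margin of 1.1 kcal/mol. The class's rule, worked likewise: -31.2 kcal/mol plus 4.9 kcal/mol gives -26.3 kcal/mol, 0.6 kcal/mol from the computed -25.7 kcal/mol, inside the class's margin of 0.8 kcal/mol; of the two the class's rule lands nearer.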